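The groups on and next to the reacting atoms can be read off the drawing: `CC(C)(C=O)[C:1]#[CH:7].C[S:2][OH:3]>>CC(C)(C=O)/[CH:1]=[CH:7]/[S@@:2](C)=[O:3]`.

The step drawn here, read from left to right, is a syn addition of a sulfenic acid to an alkyne over five centres, giving the vinyl sulfoxide.

What sits at the alkyne? The alkyne `[CH:7]#[C:1]C(C)(C)C=O` has C7 at its open end, carrying its own hydrogen. C1 carries a carbon that bears two methyl groups and a formyl group.

What sits at the acid? The sulfenic acid `C[S:2][OH:3]` has a methyl group and O3 on S2, and O3 carries H3.

Which bonds change? C7-S2 forms, joining the sulfur to the end carbon of the alkyne. O3-H3 breaks, H3 passes to C1, and C1-H3 forms. C1-C7 is drawn triple in the alkyne and double in the product. The sulfur-oxygen bond is drawn single in the acid and double in the product.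

How is the product `C[S@@:2](=[O:3])/[CH:7]=[CH:1]/C(C)(C)C=O` drawn? S2 and H3 stand on the same side of the double bond, and S2 and the carbon with the two methyl groups stand on opposite sides. S2 carries one drawn configuration, with its methyl group, O3 and C7 as substituents.

The zero of every barrier is the separated molecules; the level is B3LYP-D3(BJ)/def2-SVP throughout, and the kind of energy is electronic; every structure stays as optimised in the gas phase; a solvent model changes the energy alone. In the gas phase this step's barrier is 7.7 kcal/mol; in a conductor-like polarizable continuum model of toluene it is 9.2 kcal/mol: a change of +1.5 kcal/mol. Among the steps counted for the class, 338 in all, the shift of the barrier has +1.8 kcal/mol as its median and +1.4 kcal/mol to +2.1 kcal/mol as the span of eight in ten; this step, itself counted, lies within that span. If a further step of this class is in question, its barrier in the gas phase plus 1.8 kcal/mol stands for the one in the conductor-like model of toluene, the margin being 0.4 kcal/mol, the farthest that the span runs from its median; such a margin leaves the continuum model's own error aside. Taking this step as the case, 7.7 kcal/mol plus 1.8 kcal/mol is 9.5 kcal/mol; the barrier computed in the conductor-like model of toluene is 9.2 kcal/mol, a distance of 0.3 kcal/mol, inside the margin; the barrier in the gas phase, left as it is, lies 1.5 kcal/mol from the value computed in the conductor-like model of toluene.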